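`CN1CCN(c2cc[c:4]([N+](=O)[O-])[c:6]([NH:2][C:1]([c:5]3ccccc3)=[O:7])c2)CC1`

The part that moves is the bond C1-N2, the link between the carbonyl carbon and the amide nitrogen of this molecule: `CN1CCN(c2cc[c:4]([N+](=O)[O-])[c:6]([NH:2][C:1]([c:5]3ccccc3)=[O:7])c2)CC1`. What happens here is a turn around the bond from carbon to nitrogen of an N-aryl amide. Carbon C1 also holds O7 and the phenyl ring at C5, while N2 also holds H2 and the ring carbon C6. That ring carries a nitro group on C4, the neighbour of C6, and a methylpiperazine, joined through nitrogen, across the ring from the nitro group. The origin of the coordinates and energies is a neural network potential, OrbMol v2. H2 and C6 trade places: H2 is on the side of O7 at the start, C6 at the end.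

The forecaster saw a note on the starting form, the drawing and the kind of step, and no number. It read C1-N2 as an amide bond with partial double character, whose turning had to break the overlap between the nitrogen lone pair and the carbonyl. The start struck it as the crowded, less favoured amide form, with the aryl ring facing the benzoyl phenyl, the rings twisted away from each other and the bond dipoles poorly aligned. The end it took for the normal extended anilide, where the aryl ring could lie almost flat, an ortho ring hydrogen could touch O7 weakly and H2 could bond better to the nitro oxygen, and it therefore judged the step clearly downhill. For the barrier it began from an ordinary anilide, counted from the stable side, and reasoned that climbing from the higher minimum, with the ortho nitro ring pulling on the nitrogen lone pair and the benzoyl group competing a little, made the cost moderate, while the piperazine para to the nitro group offset this slightly and the partial loss of the hydrogen bond to the nitro group at the saddle kept it from falling very low. At the saddle it pictured resonance lost and N2 pyramidalized, with C1-N2 stretched.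

The calculation follows the same atoms from the starting minimum over the saddle point to the final one. Gas-phase electronic energy is meant, counted from the starting minimum. The path opens with a climb of 8.6 kcal/mol to the saddle point. The barrier rests on one starting conformer. On the barrier the forecaster said 12.0 kcal/mol, which is 3.4 kcal/mol too high. The profile also holds a return barrier of 13.2 kcal/mol. The step ends 4.6 kcal/mol below its start. For end minus start the forecast was -5.5 kcal/mol, 0.9 kcal/mol too low.

The geometry comes next. C1-N2 measures 1.44 Å in the transition structure, against 1.39 Å at the start and 1.37 Å at the end. The guess of 1.44 Å for the axis at the saddle point met the computed value. The sum of the three bond angles at N2 reads about 355° in the transition state, against 360° at the start and 360° at the end. At the transition state both groups on N2 lean toward O7, one on each face of the carbonyl plane. At the start the torsion angle O7-C1-N2-H2 is about 15°, at the saddle point 80°, at the end about 175°, and the torsion O7-C1-N2-C6 goes from about -160° through -73° at the transition state to about -5°. C1-C5 turns as well on the way, and at the saddle point C1-C5 is 1.49 Å; it is 1.50 Å at the start and 1.50 Å at the end. The carbonyl group and the ring on the nitrogen supply the remaining readings. C1-O7 goes from 1.21 Å at the start to 1.20 Å at the transition state and to 1.22 Å at the end. The departure from flat about C6-N2 is about 25° at the start, about 15° at the saddle and about 5° at the end. OrbMol v2 was built to copy ωB97M-V/def2-TZVPD. The whole account rests on the path described here. Just one of the two ways over the top was computed.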